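A: The forecaster could see the structures, the bonds that change, the level and the medium; it could see no number of the calculation. The reaction as drawn is `[NH2+:10](CCC)[C@](OCC(F)(F)F)([O-:6])[C@H](Oc1cc2c(c(c(co2)-c2ccc(cc2)O)=O)cc1)C.c1ccc[nH:5][c:9]1=[O:3]>>c1c(O[C@H](C)[C@]([NH:10]CCC)([OH:6])OCC(F)(F)F)cc2c(c1)c(=O)c(co2)-c1ccc(cc1)O.c1cc[n:5][c:9](c1)[OH:3]`

B: What kind of step is that?

A: In kind, the step is a proton relay through 2-pyridone that turns a zwitterionic tetrahedral adduct into the neutral form.

B: Which atoms should I watch?

A: In the reactants N10 carries a positive charge and bears H10, while O6 carries a negative charge. Both atoms are bonded to one tetrahedral carbon, which also bears the trifluoroethoxy group. In the pyridone, N5 bears H5 and O3 is the carbonyl oxygen. Two bonds form, O6-H5 and H10-O3, and two break, N10-H10 and N5-H5. In the products O6 bears the former H5 and O3 bears the former H10.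

B: What did the forecaster make of those charges?

A: The forecaster reasoned that charge separation would be severely penalised in the gas phase. It expected the neutralised charges to release a great deal of energy, even after paying for the tautomer change. The forecaster concluded that the step should be strongly downhill.

B: And the height of the barrier?

A: The forecaster argued that proton motion should need little heavy-atom reorganisation, so the barrier should be low.

B: What about H5 at the saddle?

A: The forecaster judged that O6 should pull H5 readily. It pictured H5 near the middle, slightly closer to N5 than to O6.

B: Now the calculation. What frames its energies?

A: The scale is gas-phase free energy (low modes treated after Grimme, at 298 K and 1 atm), from the minimum at the start of the path; at the reactant end the molecules lie together as one complex. A neural network potential named OrbMol v2 supplied both energies and geometries.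

B: How high does the barrier lie?

A: The computation gives a barrier of 4.6 kcal/mol, and the blind guess of 3.0 kcal/mol for the barrier proved 1.6 kcal/mol too low. One conformer and arrangement of the partners was followed, and a lower one may exist.

B: And the energy of the whole step?

A: Beside that stands a -0.4 kcal/mol reaction energy between the path's two minima, with the products together as one complex. At this level and between those minima, the step is less downhill than the forecaster expected.

B: Take H10 next.

A: Around H10 the computation returns N10-H10 measuring 1.05 Å in the path's first minimum and an H10-O3 distance of 1.00 Å at the product end. Next come an N10-H10 distance of 1.20 Å at the transition state and an H10-O3 distance of 1.31 Å at the saddle point.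

B: What do the bond orders add?

A: The bond orders are Wiberg's, computed with GFN2-xTB. For H10 the computed structure shows a bond order of 0.53 for N10-H10 in the transition state and a bond order of 0.34 for H10-O3. The pyridone ring shows a bond order of 1.34 for O3-C9.

B: And for H5?

A: Here the same structure has a bond order of 0.42 for N5-H5 and a bond order of 0.45 for O6-H5.

B: Then its distances, please, with N5 as the opening question.

A: Around H5 the computed geometry has N5-H5 measuring 1.04 Å at the reactant end of the path. Next comes an N5-H5 distance of 1.29 Å in the transition state, and the guess of 1.20 Å for N5-H5 ended up 0.09 Å too short.

B: And on the side of O6?

A: The computed geometry has an O6-H5 distance of 1.00 Å at the path's end. Next comes an O6-H5 distance of 1.19 Å at the transition state, and the guess of 1.30 Å for O6-H5 turned out 0.11 Å too long. The potential was fitted to ωB97M-V with def2-TZVPD. The energy of the saddle point was lowered by three tenths of a kcal/mol, to agree with DFT on like steps.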